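`O=[N+]([O-])c1cccc([N:7]=[N+:9]=[N-:3])c1.CS(=O)(=O)[C:8]#[N:1]`

Two bonds form in this step, N7-C8 and N3-N1, and neither of them exists in the starting materials. Trust the drawing and nothing beyond it: `O=[N+]([O-])c1cccc([N:7]=[N+:9]=[N-:3])c1.CS(=O)(=O)[C:8]#[N:1]>>CS(=O)(=O)[c:8]1[n:7](-c2cccc([N+](=O)[O-])c2)[n:9][n:3][n:1]1`. The step drawn here, read from left to right, is a 1,3-dipolar cycloaddition of an organic azide to a nitrile.

Check the atoms one at a time. The azide is the chain N7, N9, N3, with the formal positive charge on N9 and the formal negative charge on N3. N7 is the end bonded to the benzene ring, and a nitro group stands on that ring, meta to N7. The nitro group carries no label, and no drawn change touches it. In the other partner, C8 is triple-bonded to N1 and also carries the methylsulfonyl group. The labels pair the atoms: N7, with its aryl group, meets C8, and the terminal N3 meets N1. The aryl group stays on N7 from left to right, and the sulfur stays on C8.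

The drawn product holds a five-membered ring of one carbon and four nitrogens, with the aryl group on one ring nitrogen and the methylsulfonyl group on the ring carbon. C8-N1, drawn triple in the nitrile, and N9-N3, drawn double in the azide, both end up inside that ring.

A drawing gives neither heights nor distances, so those have to come from the calculation. What follows is electronic energy at B3LYP-D3(BJ)/def2-SVP in the gas phase wherever nothing else is named, with each barrier counted from the complex of the two partners. Bond orders are Wiberg bond orders in the IAO basis.

Take N7 and C8, then N3 and N1: how far apart are they, and at what energy, at a point near the start of the stretch in which these bonds change? 3% into the stretch of the path in which the bonds change, the electronic energy at B3LYP-D3(BJ)/def2-SVP in the gas phase stands at 9.1 kcal/mol above the complex of the two partners; N7-C8 is 2.31 Å long (bond order 0.11), N3-N1 is 2.60 Å long (0.05).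

Where does the transition state lie? The transition state comes at 43% of the stretch of the path in which the bonds change.

How high is that saddle point? The calculation finds a barrier in electronic energy above the complex of the two partners at B3LYP-D3(BJ)/def2-SVP in the gas phase that comes to 18.7 kcal/mol. Beside it stands a barrier in electronic energy above the complex of the two partners at ωB97M-V/def2-TZVP//B3LYP-D3(BJ)/def2-SVP in the gas phase that comes to 22.9 kcal/mol.

How much of their change in bond order have the two forming bonds made at that saddle point? The two forming bonds have made 29% of their change in bond order at the transition state, on average: by that measure (under 40% early, over 60% late) it is early; where it lies on the way, in per cent of the stretch, is another measure.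

Back to the atoms N7, C8, N3 and N1: what do their bonds look like on the far side of the transition state? 51% into the stretch of the path in which the bonds change, the electronic energy at B3LYP-D3(BJ)/def2-SVP in the gas phase stands at 17.5 kcal/mol above the complex of the two partners; N7-C8 is 1.77 Å long (bond order 0.58), N3-N1 is 2.11 Å long (0.42).

At 51% of that stretch the path is not yet at its end: the energy there lies 45.8 kcal/mol above the minimum at the product end of the path. For the whole step the calculation gives a -28.3 kcal/mol reaction energy in electronic energy between the minima at the two ends of the path at B3LYP-D3(BJ)/def2-SVP in the gas phase.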